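`[CH:6]#[N+:7][O-:5].CC(=O)O[CH:3]=[C:2](C)C`

Two bonds have to be made here: C6-C3 forms and O5-C2 forms. None is broken outright. The partners are `[CH:6]#[N+:7][O-:5]` and `CC(=O)O[CH:3]=[C:2](C)C`, and the ring they give is `CC(=O)O[C@H:3]1[CH:6]=[N:7][O:5][C:2]1(C)C`.

What can be read off the drawings? In the three-atom partner, C6 carries a hydrogen and is tied by a triple bond to N7, which bears a positive formal charge; O5 sits on N7 with a negative one. In the alkene partner, C3 carries the acetoxy group and a hydrogen, while C2 carries two methyl groups. In the product the charges are gone. C6-N7 drops to a double bond, and C3-C2 drops to a single bond. The new ring of the product has five members, running O5, N7, C6, C3, C2. At the transition state the reacting atoms likewise form a ring of five atoms.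

The drawings leave several things open. Does the path run through in one go, or does it pause? Where on it does the top of the barrier lie? How long are the two new contacts there, and how high is the energy? And how do the two new bonds stand near the product end?

The shape of the path comes up at once, and the path has a single stage.

Two conventions are needed for what comes next. On the way bonds are gauged, the bond orders are of Wiberg's kind, in the IAO basis. On the energies, what follows is electronic energy at B3LYP-D3(BJ)/def2-SVP in the gas phase wherever nothing else is named, with each barrier counted from the complex of the two partners.

Where does the top lie? In the calculation the transition state lies at 28% of the stretch of the path in which the bonds change, and judged by how far the bond changes have come, the transition state is early.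

What do the two carbon ends of the alkene see at that place, one facing C6 and the other facing O5? The computed path shows that at 28% of the stretch of the path in which the bonds change the electronic energy at B3LYP-D3(BJ)/def2-SVP in the gas phase is 19.4 kcal/mol above the complex of the two partners, with C6-C3 at 2.17 Å (bond order 0.32), O5-C2 at 2.39 Å (0.19).

How high is the climb, then? The path's own level gives a barrier of 19.4 kcal/mol in electronic energy above the complex of the two partners at B3LYP-D3(BJ)/def2-SVP in the gas phase. A single-point energy on the same geometry gives a barrier of 21.5 kcal/mol in electronic energy above the complex of the two partners at ωB97M-V/def2-TZVP//B3LYP-D3(BJ)/def2-SVP in the gas phase.

How does each new bond proceed beyond the top? Each has its own mark on the path. For the carbon-carbon contact, C6-C3 reaches half of its change at 39% of the stretch of the path in which the bonds change. For the oxygen-carbon contact, O5-C2 reaches half of its change at 54% of that stretch.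

What remains is the product end. There the things to look at are the two ring-closing distances, the bond orders that belong to them, and the energy of the ring. According to the calculation, at 97% of the stretch of the path in which the bonds change the electronic energy at B3LYP-D3(BJ)/def2-SVP in the gas phase is 26.2 kcal/mol below the complex of the two partners, with C6-C3 at 1.52 Å (bond order 0.98), O5-C2 at 1.66 Å (0.79).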